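`F[C:7](=[CH2:6])[CH:8]=[O:9].C1CO[CH:3]=[CH:2]C1>>F[C:7]1=[CH:8][O:9][C@@H:3]2OCCC[C@@H:2]2[CH2:6]1`

`Cl[C:7](=[CH2:6])[CH:8]=[O:9].C1CO[CH:3]=[CH:2]C1>>Cl[C:7]1=[CH:8][O:9][C@@H:3]2OCCC[C@@H:2]2[CH2:6]1`

The two reactions shown share their class: either one, taken from left to right as drawn, is a hetero-Diels-Alder reaction of a heterodiene with an alkene.

The single change between the two reactions is the halogen on C7: fluorine in the fluoro member, chlorine in the chloro member. The left-hand side of each reaction holds two molecules. One is a chain of three carbons and an oxygen: the methylene end C6 is double-bonded to C7, C7 carries the halogen and is bonded to C8, and C8, which bears one hydrogen, is double-bonded to O9. The other is a six-membered ring of five carbons and one oxygen, with a double bond between C2 and C3; C3 is bonded to the ring oxygen. The right-hand side holds one molecule of two six-membered rings that share C2 and C3. The bonds that the right-hand side has and the left-hand side lacks are C6-C2 and O9-C3, and these close the new ring C2, C3, O9, C8, C7, C6. No two atoms bonded on the left-hand side are parted on the right-hand side. C6-C7, C8-O9 and C2-C3 drop to single bonds, and C7-C8 rises to a double bond. On both sides the halogen is bonded to C7, an atom whose bonds change. C7 stands next to C6, an end of the new bond to C2, and C8 lies between C7 and O9, an end of the other new bond.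

Neither the level nor the medium changes: each number is a reaction energy at B3LYP-D3(BJ)/def2-SVP in the gas phase; either member's reaction energy is a difference between the separate, relaxed molecules of the two sides: right-hand side less left-hand side; two reaction energies within 1.0 kcal/mol of each other are too close to call; otherwise the more negative one is named as the lower; the structures of reactants and products were optimised once, at B3LYP-D3(BJ)/def2-SVP, and their harmonic frequencies come from that level too; in the free energies the temperature is 298.15 K and each molecule is an ideal gas at 1 atm; two molecules end as one in both reactions: translation and rotation are given up for vibration, a loss of entropy that the free energy counts and the electronic energy does not.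

In electronic energy, -32.2 kcal/mol is computed as the reaction energy of the fluoro member, -34.5 kcal/mol as that of the chloro member; the chloro member's reaction energy is the lower of the two, by 2.3 kcal/mol.

In free energy the reaction energy of the fluoro member is -12.8 kcal/mol and that of the chloro member -15.0 kcal/mol, so that the chloro member lies 2.2 kcal/mol lower.

The chloro member's reaction energy less the fluoro member's equals the energy of an exchange on paper, in which the chloro member's reaction runs forwards and the fluoro member's backwards.

Between electronic energy and free energy the shifts in reaction energy are +19.4 kcal/mol for the fluoro member, +19.5 kcal/mol for the chloro member; that takes the difference from -2.3 kcal/mol to -2.2 kcal/mol: a change of 0.1 kcal/mol.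

The count for this class covers 112 pairs built from 141 reactions: a reaction energy shifts by 19.0 kcal/mol in the median, a difference by 0.2 kcal/mol (sizes only); eight in ten differences change by 0.4 kcal/mol at most; of 76 pairs with a lower member in electronic energy, that member is still the lower in free energy in 69, the other one in none, and the call is too close in 7; this pair was itself counted.

Given a further pair from this class, take the difference in free energy to be its value in electronic energy: within 0.4 kcal/mol of that value eight times out of ten; of the 76 ranked pairs the ranking survives in 69; one reaction energy alone shifts by 19.0 kcal/mol in the median, at least double the 0.2 kcal/mol of a difference; the 0.4 kcal/mol reflects how the differences scatter, not how accurate the harmonic treatment is.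

In this pair the difference changes by 0.1 kcal/mol, within the rule's 0.4 kcal/mol; the chloro member stays the lower member, in electronic energy and in free energy.

How often such an estimate holds was counted on some computed cases of the class; for further cases it may hold less often.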